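The bonds to make and break stand in this drawing: `CC(=O)OC[S:4]C.CC(C)[C:5](=[O:2])[O:9][OH:3]>>CC(=O)OC[S@@:4](C)=[O:3].CC(C)[C:5]([OH:2])=[O:9]`. S4-O3 forms. H3-O2 forms. O3-H3 breaks. O3-O9 breaks. I count two bonds made and two bonds broken. C5-O2 drops to a single bond. O9-C5 rises to a double bond. I now read the two partners. In `C[S:4]COC(C)=O`, S4 carries a methyl group and a methylene group, and that methylene carbon bears the ester oxygen. In `CC(C)[C:5](=[O:2])[O:9][OH:3]`, C5 holds O2 by a double bond and O9 by a single bond, and O9 leads on to O3 and H3. On the right side, O3 sits on S4 in `CC(=O)OC[S@@:4](C)=[O:3]`. The former H3 sits on O2 in `CC(C)C(=O)O`. I commit to that reading of the atoms.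

As drawn, from left to right, this step is an oxidation of a sulfide or thiophene at sulfur by a peracid.

Now the questions. How high is the saddle point of this step? When I say "the barrier", which number do I mean? What does each kind of energy do to that number? I will take the kinds one at a time, starting from the bare electronic energy, and I will finish each one before I touch the next.

I need my terms fixed before any number: barriers are counted from the separated molecules; unless something else is named they are given in electronic energy, in the gas phase, at ωB97M-V/def2-TZVP//B3LYP-D3(BJ)/def2-SVP. The saddle point carries a barrier in electronic energy above the separated molecules at ωB97M-V/def2-TZVP//B3LYP-D3(BJ)/def2-SVP in the gas phase that comes to 15.2 kcal/mol.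

Does zero-point energy move that number? The step has a barrier in electronic energy with zero-point energy above the separated molecules at ωB97M-V/def2-TZVP//B3LYP-D3(BJ)/def2-SVP in the gas phase that comes to 15.2 kcal/mol. Going from electronic energy to electronic energy with zero-point energy at B3LYP-D3(BJ)/def2-SVP in the gas phase moves the barrier, counted from the separated molecules, by 0.0 kcal/mol, which counts as about the same.

What about enthalpy? I find a barrier in enthalpy above the separated molecules at ωB97M-V/def2-TZVP//B3LYP-D3(BJ)/def2-SVP in the gas phase that comes to 15.0 kcal/mol. Going from electronic energy to enthalpy at B3LYP-D3(BJ)/def2-SVP in the gas phase moves the barrier, counted from the separated molecules, by 0.3 kcal/mol, which counts as about the same.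

How far does free energy carry it, with every vibration treated as harmonic? The calculation puts the step at a barrier in free energy (harmonic, 1 atm) above the separated molecules at ωB97M-V/def2-TZVP//B3LYP-D3(BJ)/def2-SVP in the gas phase that comes to 28.3 kcal/mol. Going from electronic energy to free energy (harmonic, 1 atm) at B3LYP-D3(BJ)/def2-SVP in the gas phase raises the barrier, counted from the separated molecules, by 13.1 kcal/mol.

And the soft vibrations? The treatment of low modes after Grimme places each vibration's entropy between that of a harmonic oscillator and that of a free rotor, closer to the rotor the softer the vibration, while zero-point energy and enthalpy stay harmonic. With that treatment I write down a barrier in free energy (low modes after Grimme, 1 atm) above the separated molecules at ωB97M-V/def2-TZVP//B3LYP-D3(BJ)/def2-SVP in the gas phase that comes to 29.0 kcal/mol. Going from electronic energy to free energy (low modes after Grimme, 1 atm) at B3LYP-D3(BJ)/def2-SVP in the gas phase raises the barrier, counted from the separated molecules, by 13.8 kcal/mol.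

One choice remains, the standard state. What does it do to each of the two free energies? Harmonic modes give a barrier in free energy (harmonic, 1 M) above the separated molecules at ωB97M-V/def2-TZVP//B3LYP-D3(BJ)/def2-SVP in the gas phase that comes to 26.4 kcal/mol. Going from electronic energy to free energy (harmonic, 1 M) at B3LYP-D3(BJ)/def2-SVP in the gas phase raises the barrier, counted from the separated molecules, by 11.2 kcal/mol. Low modes after Grimme give a barrier in free energy (low modes after Grimme, 1 M) above the separated molecules at ωB97M-V/def2-TZVP//B3LYP-D3(BJ)/def2-SVP in the gas phase that comes to 27.1 kcal/mol. Going from electronic energy to free energy (low modes after Grimme, 1 M) at B3LYP-D3(BJ)/def2-SVP in the gas phase raises the barrier, counted from the separated molecules, by 11.9 kcal/mol.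

That finishes the saddle point. Where does the step lead? I turn to the two ends of the path.

The step shows a reaction energy of -37.4 kcal/mol in electronic energy between the minima at the two ends of the path at B3LYP-D3(BJ)/def2-SVP in the gas phase.

The step has a reaction energy of -46.7 kcal/mol in electronic energy between the minima at the two ends of the path at ωB97M-V/def2-TZVP//B3LYP-D3(BJ)/def2-SVP in the gas phase.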